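The forecaster thought, on seeing the structures, that one nitrogen would have to do two jobs in a single move. The structures themselves are quickly read. The reactant is `C/[N:8]=[C:1](\C)N[NH:5][C:7]#N` and the product is `C[N:8]([C:7]#N)[C:1]1(C)N[NH:5]1`. N5 carries a hydrogen and the cyano carbon C7, and one further nitrogen stands between N5 and C1. In the product N5 is joined to C1, so a ring of three atoms has closed, with two nitrogens in it. The cyano group now stands on N8, next to the methyl group. Read as a list: N5-C1 forms, N8-C7 forms, N5-C7 breaks, and C1-N8 drops to a single bond.

What did the forecaster make of that? The forecaster reasoned that the small ring with its two nitrogens would be costly to build. It reasoned that giving up the conjugation of the amidine would cost stabilisation as well. It thought that the cyano carbon would have to pass through a geometry in which it bridges the two nitrogens. A transfer with three bonds changing at once should, the forecaster argued, demand a barrier beyond that of an ordinary polar addition, and the methyl groups were expected to add little to it. For the geometry, the forecaster expected the new bond from N5 to C1 to be substantially made yet still long at the saddle point. It expected the bond from N5 to C7 to be clearly stretched and yet unbroken. The forecaster judged that bond making and bond breaking would be in balance, and it concluded that the transition state would be central.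

What has to be known before anything else? The geometry of the saddle point, where the reacting atoms form a ring of four atoms. Take the ring-closing bond. The optimised structure has N5-C1 measuring 1.70 Å at the transition state, against N5-C1 measuring 1.42 Å at the product end of the path. On that distance, the blind forecast of 1.85 Å for N5-C1 at the transition state was 0.15 Å too long, which counts as a hit. What of the bond that lets the cyano group go? It starts with N5-C7 measuring 1.34 Å at the reactant end of the path, and the saddle point shows N5-C7 measuring 1.64 Å at the transition state. The forecast of 1.95 Å for N5-C7 was 0.31 Å too long. The third distance belongs to the bond that receives the cyano group: N8-C7 at the transition state, 1.51 Å, is shorter than N5-C7, 1.64 Å.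

Lengths alone leave open how much of each change is done. That calls for bond orders, and a word on what they mean: the charges are IAO charges and the bond orders are of Wiberg's kind, in the IAO basis, at B3LYP-D3(BJ)/def2-SVP. For the ring closure, N5-C1 has made 56% of its change in bond order at the transition state. For the arriving cyano group, N8-C7 has made 70% of its change in bond order, and for the departing side, N5-C7 has made 46% of its change in bond order. The bond between the old imine atoms stands at a C1-N8 bond order of 1.20. Over the set, the three forming and breaking bonds have made 57% of their change in bond order on average, and the calculation adds a synchronicity of 0.89 at the transition state. Does the path pause anywhere? In the calculation, the path has a single stage. As to where the saddle point lies along that path, the blind forecast that the transition state would be central holds: this is a central transition state.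

How does the charge sit on the carbon that is attacked? The analysis assigns a charge of 0.25 e on C1 at the reactant end of the path and a charge of 0.35 e on C1 at the transition state.

The remaining question is the cost, and an energy needs its convention: the level is ωB97M-V/def2-TZVP//B3LYP-D3(BJ)/def2-SVP in the gas phase and the energies are given in electronic energy, unless something else is named; a barrier is counted from the minimum at the reactant end of the path. Between the two minima lies a 12.9 kcal/mol reaction energy in electronic energy between the minima at the two ends of the path at ωB97M-V/def2-TZVP//B3LYP-D3(BJ)/def2-SVP in the gas phase. How high is the climb, and does the answer hang on the functional? With three of them tried, the barrier in electronic energy above the minimum at the reactant end of the path in the gas phase, always with the saddle point and the minima on both sides as optimised at B3LYP-D3(BJ)/def2-SVP, comes to 71.5 kcal/mol at B3LYP-D3(BJ)/def2-SVP, 69.7 kcal/mol at M06-2X/def2-TZVP and 68.4 kcal/mol at ωB97M-V/def2-TZVP. Against that last figure, the blind forecast of 49.0 kcal/mol for the barrier in electronic energy above the minimum at the reactant end of the path at ωB97M-V/def2-TZVP//B3LYP-D3(BJ)/def2-SVP in the gas phase was 19.4 kcal/mol too low.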